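`C[C@H:7]1[C:8](=[O:9])[CH2:2][CH:1]=[C:4]1c1ccc(Cl)cc1>>C/[CH:7]=[C:4](\c1ccc(Cl)cc1)[CH:1]=[CH2:2].[C-:8]#[O+:9]`

`C[C@@H:7]1[C:8](=[O:9])[CH2:2][CH:1]=[C:4]1C(=O)C(F)(F)F>>C/[CH:7]=[C:4](\C(=O)C(F)(F)F)[CH:1]=[CH2:2].[C-:8]#[O+:9]`

Read from left to right, both reactions drawn here are of one class: each is a cheletropic loss of carbon monoxide from a cyclic ketone to a diene.

What stays the same in the 4-chlorophenyl member and the trifluoroacetyl member is the five-membered ring of C7, C8, C2, C1 and C4. C8 is the ketone carbon, double-bonded to O9 and sitting between C7 and C2. C7 carries a methyl group and a hydrogen, C2 is a ring methylene, and C1 and C4 share the ring's carbon-carbon double bond. Two bonds break, C7-C8 and C2-C8, and no bond forms between atoms that were unconnected. C7-C4 rises to a double bond, C1-C2 rises to a double bond, and C4-C1 drops to a single bond. C8-O9, double in the ketone, is drawn as a triple bond in the small product. C8 and O9 leave as carbon monoxide, and the other product is an open-chain diene running C7, C4, C1, C2, with the methyl group on C7 and a methylene end at C2. The one change between the members is the group on C4: a 4-chlorophenyl ring in one, a trifluoroacetyl group in the other. C4 is an end of both C7-C4 and C4-C1, and it stands next to C7, which loses its bond to C8.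

The numbers compared are electronic energies at B3LYP-D3(BJ)/def2-SVP; for either member a barrier is the height above the reactant at its lowest located minimum; the geometries come from the gas phase for both media; two barriers that lie 1.0 kcal/mol or less apart count as too close to call.

The barriers in the gas phase are 53.6 kcal/mol for the 4-chlorophenyl member and 51.5 kcal/mol for the trifluoroacetyl member; between the two lies a gap of 2.1 kcal/mol, the trifluoroacetyl member being the lower.

In a conductor-like polarizable continuum model of toluene one finds a barrier of 54.8 kcal/mol for the 4-chlorophenyl member and of 52.7 kcal/mol for the trifluoroacetyl member: the two lie 2.1 kcal/mol apart, and the trifluoroacetyl member has the lower barrier.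

Between the gas phase and the conductor-like model of toluene the two barriers move by +1.2 kcal/mol (the 4-chlorophenyl member) and +1.2 kcal/mol (the trifluoroacetyl member): taken as the trifluoroacetyl member's barrier less the 4-chlorophenyl member's, the gap is -2.1 kcal/mol before the change and after, no move to the tenth.

With 320 pairs of 264 reactions of this class counted, a barrier's move has a median size of 1.1 kcal/mol, a gap's move one of 0.1 kcal/mol, and eight of ten gaps move by no more than 0.3 kcal/mol; counted over the 131 pairs whose gap is called in the gas phase: the same order in the conductor-like model of toluene in 122, the other order in none, too close to call in 9; this pair is one of those counted.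

If a further pair of this class is in question, the gap in the gas phase carries over to the conductor-like model of toluene as it is, within 0.3 kcal/mol in eight cases of ten; a barrier by itself moves by 1.1 kcal/mol in the median, at least twice as far as a gap (0.1 kcal/mol); these numbers leave aside how near the continuum model comes to the truth.

The gap of this pair moves by 0.0 kcal/mol, which lies within the 0.3 kcal/mol of eight in ten; the pair's order holds: the trifluoroacetyl member has the lower barrier in the gas phase and in the conductor-like model of toluene.

How often such an estimate holds was counted on some computed cases of the class; for further cases it may hold less often.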